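In `COC(=O)C[N@@+:6](C)([CH2:1][C:3]#[CH:2])[O-:9]>>COC(=O)C[N:6](C)[O:9][CH:2]=[C:3]=[CH2:1]` the bonds to be made and broken are C2-O9, which forms, and C1-N6, which breaks.

As drawn, from left to right, this step is a [2,3] shift of propargylamine N-oxides to O-allenyl hydroxylamines.

What is the starting molecule? It is a tertiary amine oxide: N6 carries the formal positive charge and O9 the formal negative charge. Three carbon groups stand on N6: a methyl group, a methylene that bears the methyl ester group, and the propargyl group, whose methylene is C1.

What sits at the other reacting atoms? C1 bears two hydrogens and is joined to C3. C3 is triple-bonded to C2, the alkyne end, which bears one hydrogen. O9 and C2 stand at the two ends of the chain O9, N6, C1, C3, C2.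

What is new in the product? O9 now links N6 to C2, and N6 is neutral, with both formal charges gone. The three carbons form an allene: C3-C1, single in the reactant, is a double bond, and C2-C3, triple in the reactant, is a double bond as well. C2 bears O9 and its hydrogen, and C1 is a terminal methylene.

On geometries from B3LYP-D3(BJ)/def2-SVP throughout: electronic energies in the gas phase, with barriers from the reactant at its lowest located minimum.

15.6 kcal/mol at B3LYP/def2-SVP, 15.8 kcal/mol at B3LYP-D3(BJ)/def2-SVP: this step's barrier moves by +0.2 kcal/mol between the two.

For that change the class's median is 0.0 kcal/mol over 36 steps computed alike; eight of ten lie between -1.3 kcal/mol and +0.3 kcal/mol; this step lies inside that span.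

At 0.0 kcal/mol the class's median move adds little, so the allowance matters most; the class's median added to the barrier at B3LYP/def2-SVP estimates the barrier at B3LYP-D3(BJ)/def2-SVP for a next step computed alike, 1.3 kcal/mol being the allowance: eight of ten or more of the steps counted came within the allowance.

If nothing is added, this step's barrier at B3LYP/def2-SVP is 0.2 kcal/mol off the one at B3LYP-D3(BJ)/def2-SVP; once the median is added the distance is 0.2 kcal/mol (the sum: 15.6 kcal/mol): within the allowance.

This step belongs to the 36 steps counted. On the same geometries the more reliable ωB97M-V/def2-TZVP gives this step a barrier of 24.6 kcal/mol.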